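Two groups flank the reacting atoms in this case, a methyl group on a ring carbon and a methylene end on a formally positive nitrogen, as the reaction drawn here sets out: `C1C[C:4]([CH-:5][N+:1](C2CC2)=[CH2:8])=[C:9]([CH3:3])C1>>C1C/[C:4](=[CH:5]/[N:1](C2CC2)[CH3:8])[C:9](=[CH2:3])C1`. As drawn, from left to right, this step is a [1,6] shift of hydrogen from a methyl group, cis to the dipole on the far carbon of the vinyl group, to the methylene end of a vinyl azomethine ylide, giving an N-methyl-1-aminodiene.

The reactant, `[CH2:8]=[N+:1]([CH-:5][C:4]1=[C:9]([CH3:3])CCC1)C1CC1`, is built on a five-membered carbon ring that holds one double bond. That double bond is C9-C4. The methyl carbon C3, which carries H3, stands on C9, and the ylide chain stands on C4. In that chain C5 bears a formal negative charge and N1 a formal positive charge, and N1 also carries a cyclopropyl group. The methylene carbon C8 is joined to N1 by the double bond N1-C8. The product, `[CH2:3]=[C:9]1CCC/[C:4]1=[CH:5]/[N:1]([CH3:8])C1CC1`, is a neutral molecule with no formal charge on any atom, and both double bonds of its diene lie outside the ring. On the product side H3-C8 is the new bond, and H3-C3 is gone. C8 is now a methyl carbon on N1, and C3 is now a terminal methylene carbon. C3-C9 rises to a double bond, and C4-C5 rises to a double bond. C9-C4 drops to a single bond, and N1-C8 drops to a single bond.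

Both reaction energies are differences between the reactant and the product, each at its lowest located minimum, product side less reactant side; in this class one molecule becomes another; the geometries, the harmonic frequencies and the energies all come from one level, B3LYP-D3(BJ)/def2-SVP in the gas phase. This step's reaction energy is -21.6 kcal/mol in electronic energy and -20.9 kcal/mol with zero-point energy: a correction of +0.7 kcal/mol. The correction is a change in zero-point energy, the energy that every vibration keeps even at absolute zero: as many molecules leave as entered, and what changes is how stiff the vibrations are. Taking every class together, over 17,607 computed steps in which one molecule becomes another, none larger than 26 non-hydrogen atoms, the middle one of the corrections is 0.0 kcal/mol; four in five stay between -0.9 kcal/mol and +1.9 kcal/mol; for any such step of a class not counted here the rule by the count of molecules lets the electronic reaction energy stand as the estimate; margin 1.9 kcal/mol. Within the class, over 127 counted steps, the correction has its median at +1.0 kcal/mol; +0.6 kcal/mol to +1.6 kcal/mol holds four of five; the step told here stands inside that range. To estimate the reaction energy with zero-point energy of a further step of this class, add 1.0 kcal/mol to its electronic reaction energy and allow a margin of 0.6 kcal/mol, and at least four in five of the counted corrections lie that near the median; neither margin says how accurate a reaction energy is at this level: each measures the spread of the correction; the class's margin, 0.6 kcal/mol, is more than half of its median correction's 1.0 kcal/mol: the class's rule tells the sign of the correction rather than its size. This step by the count of molecules: -21.6 kcal/mol unchanged, against -20.9 kcal/mol from the calculation, a gap of 0.7 kcal/mol, inside the count's margin of 1.9 kcal/mol. The class's rule yields -21.6 kcal/mol plus 1.0 kcal/mol, that is -20.6 kcal/mol, and leaves 0.3 kcal/mol to the computed -20.9 kcal/mol: inside the class's margin of 0.6 kcal/mol; here the class's rule comes nearer.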